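How high is the barrier when this diazo ketone meets this alkyne, and how far does that number depend on what surrounds the molecules?

Good question, and the place to begin is the drawing: `CC(=O)[CH:8]=[N+:9]=[N-:5].FC(F)(F)[C:1]#[CH:3]>>CC(=O)[C@@H:8]1[N:9]=[N:5][CH:3]=[C:1]1C(F)(F)F`. On the left, C8 carries one hydrogen and an acetyl group, so a carbonyl carbon stands directly beside the reacting carbon. C8 is double-bonded to N9 and N9 is double-bonded to N5, and the drawing puts a formal plus charge on N9 and a formal minus charge on N5. The partner is a terminal alkyne: C1 carries the trifluoromethyl group, C3 carries a hydrogen, and C1-C3 is a triple bond.

Now read across to the right-hand side. The chain C8, N9, N5 has two ends, and the alkyne offers two carbons, so two new bonds are enough to close a ring. C8-C1 forms, and N5-C3 forms. C1, the carbon with the trifluoromethyl group, is therefore bonded to C8, the carbon with the acetyl group, and the two groups stand on neighbouring ring atoms. C3 keeps its hydrogen and C8 keeps its hydrogen, so no hydrogen moves anywhere in this step.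

Walk round the product and you count five ring atoms: C8, N9, N5, C3 and C1. C8-N9 drops to a single bond, and C1-C3 drops to a double bond. The ring holds N9 double-bonded to N5, C8 now has four single bonds, and the formal charges of the left-hand drawing are gone. All of this belongs to one step with one saddle point, where the reacting atoms form a ring of five atoms and the acetyl carbonyl group is s-cis to the reacting C8-N9 double bond.

So, how high is it? Each number in a solvent rests on single points at the gas-phase geometries, in electronic energy at B3LYP-D3(BJ)/def2-SVP, and is set against the gas phase; the barrier is counted from the complex of the two partners; up to 0.5 kcal/mol counts as about the same. For this saddle point the calculation arrives at a barrier of 17.6 kcal/mol in the gas phase. For acetonitrile, the conductor-like model raises the barrier by 0.7 kcal/mol; SMD raises it by 0.3 kcal/mol: the second counts as about the same as in the gas phase. For toluene, the conductor-like model raises the barrier by 0.4 kcal/mol; SMD raises it by 0.2 kcal/mol: both count as about the same as in the gas phase. In the conductor-like model the barrier comes out about the same in acetonitrile and in toluene: 0.3 kcal/mol apart. Charges are IAO charges. The labelled atoms are C8, N9 and N5 of the diazo unit and C1 and C3 of the alkyne, and at them C8-C1 and N5-C3 form while C8-N9 drops to a single bond and C1-C3 drops to a double bond. Signs aside, the labelled atoms bear 0.15 e less charge at the transition state than at the reactant end of the path. In every 100 steps computed alike whose labelled atoms bear over 0.10 e less charge, signs aside, at the transition state, acetonitrile in the conductor-like model lowers the barrier in 31, raises it in 32 and leaves it about the same in 37: this step belongs to the 32 with the higher barrier; in SMD acetonitrile leaves this step's barrier about the same.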